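`O=[c:1]1[o:2][c:6](-c2ccccc2)[n:7][n:4]1-c1ccc(Cl)cc1`

Notes to self, straight off the drawing: a phenyl group sits on C6, a para-chlorophenyl group sits on N4, and an exocyclic oxygen is double-bonded to C1, all in `O=[c:1]1[o:2][c:6](-c2ccccc2)[n:7][n:4]1-c1ccc(Cl)cc1>>O=[C:1]=[O:2].Clc1ccc([N-:4][N+:7]#[C:6]c2ccccc2)cc1`. The step drawn here, read from left to right, is a loss of carbon dioxide from a 1,3,4-oxadiazol-2(3H)-one to a nitrile imine.

The reactant has one five-membered heterocycle, with two aryl groups hanging off it. Going round the ring: C1, O2, C6, N7, N4, and back to C1. C1 is the carbonyl carbon, and its three neighbours are all heteroatoms: the exocyclic oxygen, ring oxygen O2 and ring nitrogen N4. C6 lies between O2 and N7, and its third substituent is the phenyl group. N7 carries nothing outside the ring; its neighbours are C6 and N4. N4 has three neighbours: N7, C1 and the ipso carbon of the aryl group. The chlorine lies para to that ipso carbon. No ring atom bears a hydrogen.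

Two ring bonds break: C6-O2 and N4-C1. These two cuts lift out C1 with both of its oxygens, and the three atoms C6, N7 and N4 stay connected as an open chain through the nitrogen-nitrogen bond. In the carbon dioxide, C1-O2 rises to a double bond, which gives C1 two double-bonded oxygens. In the open chain, C6-N7 is drawn as a triple bond, with C6 keeping its phenyl group. N7 now bears a formal positive charge, and N4, with its aryl group, a formal negative charge.

On geometries from B3LYP-D3(BJ)/def2-SVP throughout: electronic energies in the gas phase, with barriers from the reactant at its lowest located minimum. 53.2 kcal/mol at B3LYP/def2-SVP, 53.4 kcal/mol at B3LYP-D3(BJ)/def2-SVP: this step's barrier moves by +0.2 kcal/mol between the two. The class's own record, 54 steps computed alike: a median move of +0.1 kcal/mol, eight of ten from -0.1 kcal/mol to +0.2 kcal/mol: this step lies at the upper edge of that span. Between B3LYP/def2-SVP and B3LYP-D3(BJ)/def2-SVP the class's median move is small, +0.1 kcal/mol: on a next step of this class computed alike it is the allowance that counts: 0.2 kcal/mol around the barrier at B3LYP/def2-SVP with the median added, as in eight of ten or more of these steps. For this step the sum is 53.3 kcal/mol and the barrier at B3LYP-D3(BJ)/def2-SVP 53.4 kcal/mol: 0.1 kcal/mol apart, within the allowance; taken as it is, the barrier at B3LYP/def2-SVP misses that at B3LYP-D3(BJ)/def2-SVP by 0.2 kcal/mol; this step is itself among the 54 steps counted.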